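`CC(C)C[C:7]1([N+:3](=[O:6])[O-:1])CC[CH2:9]1`

C7 carries a nitro group and an isobutyl chain, and its ring neighbour C9 is a methylene carbon holding H9. The step as drawn is `CC(C)C[C:7]1([N+:3](=[O:6])[O-:1])CC[CH2:9]1>>CC(C)C[C:7]1=[CH:9]CC1.[N:3](=[O:6])[OH:1]`. As drawn, from left to right, this step is a five-centre loss of nitrous acid from a nitroalkane.

The reactant, `CC(C)C[C:7]1([N+:3](=[O:6])[O-:1])CC[CH2:9]1`, is a cyclobutane, a ring of four carbons, with both substituents on one ring carbon. Within the nitro group, N3 bears the formal positive charge, O1 bears the formal negative charge, and O6 is double-bonded to the nitrogen. Two neutral molecules stand on the product side. One is the cyclobutene `CC(C)C[C:7]1=[CH:9]CC1`, which has the isobutyl chain on one carbon of its double bond. The other is nitrous acid, `[O:6]=[N:3][OH:1]`, in which O1 is the hydroxyl oxygen and O6 the doubly bonded one. C7-N3 breaks, and the nitrogen leaves the ring carbon with both its oxygens. H9 passes from C9 to O1: H9-C9 breaks, and H9-O1 is the new bond. C9-C7 rises to a double bond. In the cyclobutene, C9 carries one hydrogen and C7 carries none.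

All energies are electronic energies in the gas phase; reaction energies are differences between the separate, relaxed molecules of the two sides; one set of geometries, optimised at B3LYP-D3(BJ)/def2-SVP, serves both levels. This step's reaction energy is 24.6 kcal/mol at B3LYP/def2-SVP and 31.1 kcal/mol at B3LYP-D3(BJ)/def2-SVP: a shift of +6.5 kcal/mol. Among the 94 steps counted for this class, the shift has its median at +5.4 kcal/mol; +4.0 kcal/mol to +7.0 kcal/mol holds eight of ten; this step, one of those counted, lies inside that span. Given a further step of the class, the class's rule gives that step's reaction energy at B3LYP-D3(BJ)/def2-SVP as the one at B3LYP/def2-SVP plus 5.4 kcal/mol, usually to within 1.6 kcal/mol, that span's farthest reach from its median; the margin tells how well the one level can stand in for the other in this class, not how accurate either is. Applied to this step, the rule turns 24.6 kcal/mol into 30.0 kcal/mol (plus 5.4 kcal/mol), where B3LYP-D3(BJ)/def2-SVP gives 31.1 kcal/mol, 1.1 kcal/mol away, inside the margin; without the median shift the two values lie 6.5 kcal/mol apart.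

How often such an estimate holds was counted on some computed cases of the class; for further cases it may hold less often.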